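`CC(C)(C)[C:9]1=[C:5](c2ccco2)[C:4](=[O:3])[C:6](=[O:1])[O:10]1>>CC(C)(C)[C:9]([C:5](c1ccco1)=[C:4]=[O:3])=[O:10].[C-:6]#[O+:1]`

`CC(C)(C)[C:9]1=[C:5](c2cccnc2)[C:4](=[O:3])[C:6](=[O:1])[O:10]1>>CC(C)(C)[C:9]([C:5](c1cccnc1)=[C:4]=[O:3])=[O:10].[C-:6]#[O+:1]`

The two reactions shown share their class: either one, taken from left to right as drawn, is a loss of carbon monoxide from a furan-2,3-dione to an alpha-oxoketene.

The single change between the two structures is the group on C5: a 2-furyl group in the 2-furyl member, a 3-pyridyl group in the 3-pyridyl member. On the left-hand side of each reaction stands one molecule, built on a five-membered ring of one oxygen and four carbons. In this ring, O10 is bonded to C9, C9 to C5 by a double bond, C5 to C4, C4 to C6, and C6 back to O10; C4 carries O3 and C6 carries O1, each as a carbonyl oxygen. On the right-hand side stand two molecules: the open-chain alpha-oxoketene and carbon monoxide, which consists of C6 and O1. Two bonds are gone, O10-C6 and C6-C4, and no bond joins a new pair of atoms. Among atoms that remain bonded, O10-C9 rises to a double bond, and C4-C5 rises to a double bond, which gives the ketene unit of C5, C4 and O3. C5-C9 drops to a single bond. C6-O1 rises to a triple bond, drawn with a formal negative charge on C6 and a formal positive charge on O1. The changed group stands on C5 on both sides, directly on an atom whose bonds change, and C5 is bonded to C4 and C9. The 2-furyl group is attached through the ring carbon next to the furan oxygen; the 3-pyridyl group is attached through a ring carbon with one carbon atom between it and the ring nitrogen.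

The same structures, those optimised in the gas phase, are used in both media; neither the kind of energy nor the level changes: each number is an electronic reaction energy at B3LYP-D3(BJ)/def2-SVP; right-hand side less left-hand side, taken between the separate, relaxed molecules of the two sides: that is either member's reaction energy; which member has the lower, that is the more negative, reaction energy is said only for differences above 1.0 kcal/mol.

The 2-furyl member's reaction energy in the gas phase amounts to 24.6 kcal/mol, the 3-pyridyl member's to 22.4 kcal/mol: a difference of 2.2 kcal/mol, and the 3-pyridyl member lies lower.

Taken in a conductor-like polarizable continuum model of toluene, the reaction energy is 25.2 kcal/mol in the 2-furyl member's case and 23.6 kcal/mol in the 3-pyridyl member's; the difference comes to 1.6 kcal/mol, and the lower value belongs to the 3-pyridyl member.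

Subtracting the 2-furyl member's reaction energy from the 3-pyridyl member's gives the energy of a formal exchange: the 3-pyridyl member's reaction forwards, the 2-furyl member's backwards.

Between the gas phase and the conductor-like model of toluene the shifts in reaction energy are +0.6 kcal/mol for the 2-furyl member, +1.2 kcal/mol for the 3-pyridyl member; with its sign, the difference is -2.2 kcal/mol before and -1.6 kcal/mol after the change, 0.6 kcal/mol apart.

For 341 pairs from 235 reactions of the class, a reaction energy shifts by 0.9 kcal/mol in the median, a difference by 0.2 kcal/mol (sizes only); eight in ten differences change by 0.5 kcal/mol at most; a lower member is named in the gas phase in 196 pairs; in the conductor-like model of toluene that member stays lower in 190, gives way in none, and the call is too close in 6; this pair is part of that count.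

Given a further pair from this class, the difference in the gas phase is kept as the estimate in the conductor-like model of toluene, with 0.5 kcal/mol either way covering eight cases out of ten; in 190 of the 196 ranked pairs the lower member stays the same; single reaction energies are shifted at least twice as much, 0.9 kcal/mol against 0.2 kcal/mol in the median; the 0.5 kcal/mol reflects how the differences scatter, not how accurate the continuum model is.

Held against that rule, this pair's difference changes by 0.6 kcal/mol, outside the rule's 0.5 kcal/mol; the ranking is the same both times: the 3-pyridyl member lies lower in the gas phase and in the conductor-like model of toluene.

How often such an estimate holds was counted on some computed cases of the class; for further cases it may hold less often.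

With the geometries unchanged, a better level, ωB97M-V/def2-TZVP, gives gas-phase reaction energies of +16.0 kcal/mol for the 2-furyl member and +16.2 kcal/mol for the 3-pyridyl member. By those values the two reaction energies are too close to rank. In toluene, by the same solvent shifts as above, they become +16.6 kcal/mol for the 2-furyl member and +17.4 kcal/mol for the 3-pyridyl member, so there the two reaction energies are too close to rank.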